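What is the barrier of this step at two levels of theory, and what do I allow for on a next step of its class: `C[C@@H]1[C@@H](C)[C@H:5]2[CH:7]=[N:4][C@:9]1(C)[N:6]=[N:1]2>>C[C@@H]1[C@@H](C)[CH:5]=[CH:7][N:4]=[C:9]1C.[N:1]#[N:6]`?

Two bonds have to break, C9-N6 and N1-C5, and the bonds to be made are extra bonds between atoms already joined. As drawn, from left to right, this step is a retro-Diels-Alder loss of dinitrogen from the bicyclic adduct of an azine and an alkene.

Look at the reactant first. It is a bicycle with C5 and C9 as its bridgeheads, and three bridges of two atoms each join them. One bridge is N6 and N1, double-bonded to each other. A second is C7 and N4, also double-bonded to each other, with one hydrogen on C7. The third is a pair of unlabelled ring carbons, each bearing a hydrogen and a methyl group. Bridgehead C5 bears a hydrogen, and bridgehead C9 bears a methyl group.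

N6 and N1 leave as dinitrogen, and N6-N1 rises to a triple bond. The new organic product is a six-membered ring with N4 as its one nitrogen. In that ring C9-N4 rises to a double bond, with the methyl group on C9. C5-C7 rises to a double bond, with one hydrogen on each of the two carbons, and C7-N4 drops to a single bond.

On geometries from B3LYP-D3(BJ)/def2-SVP throughout: electronic energies in the gas phase, with barriers from the reactant at its lowest located minimum. This step's barrier reads 9.2 kcal/mol at M06-2X/def2-TZVP and 10.6 kcal/mol at ωB97M-V/def2-TZVP, a move by +1.4 kcal/mol. Eight of ten of the 376 steps of its class computed alike show a move between +1.2 kcal/mol and +1.5 kcal/mol, with a median of +1.3 kcal/mol: this step lies inside that span. Take the barrier at M06-2X/def2-TZVP of a next step computed alike and add the median of its class; the barrier at ωB97M-V/def2-TZVP should lie within 0.2 kcal/mol of that: the sum lay that near in eight of ten or more of the steps counted. For this step the sum of 9.2 kcal/mol and the median is 10.5 kcal/mol; the barrier at ωB97M-V/def2-TZVP is 10.6 kcal/mol, 0.1 kcal/mol away, within the allowance; without the median the distance is 1.4 kcal/mol. This step is itself among the 376 steps counted.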